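`C[C:6](=[O:9])[N:1](C)[SiH2:5]C(F)(F)F>>C/[C:6]([O:9][SiH2:5]C(F)(F)F)=[N:1]\C`

`C[C:6](=[O:9])[N:1](C)[SiH2:5]CC#N>>C/[C:6]([O:9][SiH2:5]CC#N)=[N:1]\C`

The two reactions drawn here belong to one class: read from left to right, each is a 1,3-shift of a silyl group from nitrogen to oxygen.

The trifluoromethyl member and the cyanomethyl member share everything around the reacting atoms except one group. In each, the starting molecule is an amide of acetic acid: C6 carries a methyl group and a double bond to O9, and it is joined to N1. N1 carries a methyl group of its own and, as its third neighbour, the silicon atom Si5. Si5 carries two hydrogens and one other group. The bond changes are the same in both reactions: the Si5-O9 bond forms and the Si5-N1 bond breaks. In the drawn structures, the N1-C6 bond rises to a double bond and the C6-O9 bond drops to a single bond. The one group that is changed is that other group on Si5. In the trifluoromethyl member it is a carbon bearing three fluorines; in the cyanomethyl member it is a methylene bearing a cyano group. In each case this group is bonded directly to Si5, an atom that gains one bond and loses one. Each product is a silyl imidate, with the silyl group now on oxygen and the methyl group still on N1.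

Both kinds of energy are computed on one set of geometries, optimised at B3LYP-D3(BJ)/def2-SVP, with the harmonic frequencies from there; no lower barrier is named where the two lie within 1.0 kcal/mol; every barrier below is computed at B3LYP-D3(BJ)/def2-SVP in the gas phase; the zero of both barriers is the reactant at its lowest located minimum; for the free energies every molecule counts as an ideal gas at 1 atm and 298.15 K.

In electronic energy the calculation gives 9.1 kcal/mol for the trifluoromethyl member and 12.2 kcal/mol for the cyanomethyl member: the trifluoromethyl member has the lower barrier, by 3.1 kcal/mol.

The trifluoromethyl member's barrier stands at 9.7 kcal/mol and the cyanomethyl member's at 12.7 kcal/mol in free energy; the trifluoromethyl member's is the lower by 3.0 kcal/mol.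

Between electronic energy and free energy the two barriers move by +0.6 kcal/mol (the trifluoromethyl member) and +0.5 kcal/mol (the cyanomethyl member); taken as the cyanomethyl member's barrier less the trifluoromethyl member's, the gap is +3.1 kcal/mol in electronic energy and +3.0 kcal/mol in free energy, a move of 0.1 kcal/mol.

Over 236 counted pairs, made of 163 reactions of this class, the sizes of the moves have these medians: 0.6 kcal/mol for a barrier, 0.5 kcal/mol for a gap; for eight of ten gaps the move is 1.2 kcal/mol or less; taken over the 158 pairs whose gap is called in electronic energy: the same order in free energy in 127, the other order in 2, too close to call in 29; this pair is one of those counted.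

As for a further pair of this class, the gap in electronic energy carries over to free energy as it is, within 1.2 kcal/mol in eight cases of ten; the barriers themselves move somewhat further: 0.6 kcal/mol in the median against 0.5 kcal/mol, less than twice as far; the 1.2 kcal/mol comes from the spread of the gaps' moves and says nothing of the error of the harmonic treatment.

With 0.1 kcal/mol, the move of this pair's gap lies within the allowance of 1.2 kcal/mol; the order of the two holds, with the trifluoromethyl member the lower in electronic energy as in free energy.

How often such an estimate holds was counted on some computed cases of the class; for further cases it may hold less often.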